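In `[CH:1]#[N+:7][NH-:4].c1ccc(C[C:3]#[CH:6])nc1>>c1ccc(C[c:3]2[cH:1][n:7][nH:4][cH:6]2)nc1`, two bonds have to be made, C1-C3 and N4-C6, and no bond is drawn as broken outright. Both new bonds tie the ends of one molecule to the ends of the other: C1 and N4 are the terminal atoms of the three-atom chain in `[CH:1]#[N+:7][NH-:4]`, and C3 and C6 are the two carbons of the triple bond in `[CH:6]#[C:3]Cc1ccccn1`. C3 carries the methylene group that leads to the six-membered ring, and C6 carries a hydrogen. C1-N7 and C3-C6 are drawn as triple bonds on the left and stand in the new ring on the right. The new ring of `c1ccc(Cc2cn[nH]c2)nc1` has five atoms. As drawn, from left to right, this step is a 1,3-dipolar cycloaddition of a nitrile imine to an alkyne.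

How high is the barrier of this step? Which number belongs to which kind of energy, and from which starting point is the count made? A convention comes before any value. Energies are given in electronic energy at ωB97M-V/def2-TZVP//B3LYP-D3(BJ)/def2-SVP in the gas phase and a barrier is counted from the separated molecules, unless something else is named. On this footing the step faces a 9.8 kcal/mol barrier above the separated molecules, in electronic energy at ωB97M-V/def2-TZVP//B3LYP-D3(BJ)/def2-SVP in the gas phase.

What becomes of this value as one kind of energy gives way to the next? Zero-point energy comes next, and the step there has an 11.0 kcal/mol barrier above the separated molecules, in electronic energy with zero-point energy at ωB97M-V/def2-TZVP//B3LYP-D3(BJ)/def2-SVP in the gas phase. The barrier, counted from the separated molecules, rises by 1.2 kcal/mol when electronic energy with zero-point energy takes the place of electronic energy at B3LYP-D3(BJ)/def2-SVP in the gas phase. For enthalpy, the step comes out with a 10.4 kcal/mol barrier above the separated molecules, in enthalpy at ωB97M-V/def2-TZVP//B3LYP-D3(BJ)/def2-SVP in the gas phase. The barrier, counted from the separated molecules, moves by 0.6 kcal/mol when enthalpy takes the place of electronic energy at B3LYP-D3(BJ)/def2-SVP in the gas phase: the two values count as about the same. Free energy is the next kind, and here the saddle point stands at a 22.2 kcal/mol barrier above the separated molecules, in free energy (harmonic, 1 atm) at ωB97M-V/def2-TZVP//B3LYP-D3(BJ)/def2-SVP in the gas phase. The barrier, counted from the separated molecules, rises by 12.4 kcal/mol when free energy (harmonic, 1 atm) takes the place of electronic energy at B3LYP-D3(BJ)/def2-SVP in the gas phase. The treatment of low modes after Grimme gives each vibration an entropy between that of a harmonic oscillator and that of a free rotor, closer to the rotor the softer the vibration, while zero-point energy and enthalpy stay harmonic. Treated that way, the step carries a 22.9 kcal/mol barrier above the separated molecules, in free energy (low modes after Grimme, 1 atm) at ωB97M-V/def2-TZVP//B3LYP-D3(BJ)/def2-SVP in the gas phase. The barrier, counted from the separated molecules, rises by 13.1 kcal/mol when free energy (low modes after Grimme, 1 atm) takes the place of electronic energy at B3LYP-D3(BJ)/def2-SVP in the gas phase. The standard state is the last thing varied. The harmonic treatment then yields a 20.3 kcal/mol barrier above the separated molecules, in free energy (harmonic, 1 M) at ωB97M-V/def2-TZVP//B3LYP-D3(BJ)/def2-SVP in the gas phase. The treatment after Grimme yields a 21.0 kcal/mol barrier above the separated molecules, in free energy (low modes after Grimme, 1 M) at ωB97M-V/def2-TZVP//B3LYP-D3(BJ)/def2-SVP in the gas phase.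

All of these values start from the separated molecules. What stands at the other possible start of the count? The two partners form a complex, a minimum at the reactant end of the path. From that minimum the step has a 15.0 kcal/mol barrier above the complex of the two partners, in electronic energy at ωB97M-V/def2-TZVP//B3LYP-D3(BJ)/def2-SVP in the gas phase. Counted from the complex of the two partners the barrier in electronic energy at B3LYP-D3(BJ)/def2-SVP in the gas phase is 8.0 kcal/mol higher than counted from the separated molecules. Keep basis-set superposition in mind: with a double-zeta basis, partners that sit close use each other's basis functions, so the complex and the saddle point both come out a few kcal/mol too low relative to the separated molecules. On this count zero-point energy brings a 14.9 kcal/mol barrier above the complex of the two partners, in electronic energy with zero-point energy at ωB97M-V/def2-TZVP//B3LYP-D3(BJ)/def2-SVP in the gas phase, and enthalpy brings a 14.1 kcal/mol barrier above the complex of the two partners, in enthalpy at ωB97M-V/def2-TZVP//B3LYP-D3(BJ)/def2-SVP in the gas phase. Free energy brings a 16.5 kcal/mol barrier above the complex of the two partners, in free energy (harmonic, 1 atm) at ωB97M-V/def2-TZVP//B3LYP-D3(BJ)/def2-SVP in the gas phase, and the treatment after Grimme brings a 16.0 kcal/mol barrier above the complex of the two partners, in free energy (low modes after Grimme, 1 atm) at ωB97M-V/def2-TZVP//B3LYP-D3(BJ)/def2-SVP in the gas phase. The second standard state brings a 16.5 kcal/mol barrier above the complex of the two partners, in free energy (harmonic, 1 M) at ωB97M-V/def2-TZVP//B3LYP-D3(BJ)/def2-SVP in the gas phase and a 16.0 kcal/mol barrier above the complex of the two partners, in free energy (low modes after Grimme, 1 M) at ωB97M-V/def2-TZVP//B3LYP-D3(BJ)/def2-SVP in the gas phase.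

Where does the step lead? The step has a reaction energy that comes to -104.0 kcal/mol between the minima at the two ends of the path, in electronic energy at ωB97M-V/def2-TZVP//B3LYP-D3(BJ)/def2-SVP in the gas phase. The path shows a reaction energy that comes to -100.6 kcal/mol between the minima at the two ends of the path, in electronic energy at B3LYP-D3(BJ)/def2-SVP in the gas phase.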